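`CC(C)(C)O[CH2:5]/[CH:10]=[CH:2]\[CH:3]=[CH:4]/[CH:9]=[CH2:6]>>CC(C)(C)O/[CH:5]=[CH:10]/[CH:2]=[CH:3]\[CH:4]=[CH:9]/[CH3:6]`

`NC(=O)[CH2:5]/[CH:10]=[CH:2]\[CH:3]=[CH:4]/[CH:9]=[CH2:6]>>NC(=O)/[CH:5]=[CH:10]/[CH:2]=[CH:3]\[CH:4]=[CH:9]/[CH3:6]`

The two reactions drawn here belong to one class: read from left to right, each is a [1,7]-sigmatropic hydrogen shift.

The two structures differ in one group, the one on C5: the tert-butoxy member carries a tert-butoxy group there, bound through its oxygen atom, and the carbamoyl member carries a carbamoyl group, bound through its carbonyl carbon. The rest of each reactant is an open chain of seven carbon atoms, running from C5 through C10, C2, C3, C4 and C9 to C6. C5 is a saturated carbon bearing the group and two hydrogens, one of them H5. The chain holds three carbon-carbon double bonds, C10-C2, C3-C4 and C9-C6, and C6 is a methylene end. In both reactions H5-C5 breaks and H5-C6 forms, so H5 passes from one end of the chain to the other. C5-C10, C2-C3 and C4-C9 rise to double bonds, and C10-C2, C3-C4 and C9-C6 drop to single bonds. The changed group sits on a reacting atom, and no bond within the group changes. Each product is an open triene: C5 bears the group and one hydrogen, and C6 is a methyl end that holds the former H5.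

For either member a barrier is the height above the reactant at its lowest located minimum; both media use one set of geometries, optimised in the gas phase; at 1.0 kcal/mol or less a gap counts as too close to call; all barriers here are electronic energies from one level, B3LYP-D3(BJ)/def2-SVP. The tert-butoxy member comes to a barrier of 16.8 kcal/mol in the gas phase, the carbamoyl member to one of 18.9 kcal/mol; the gap is 2.1 kcal/mol, and the lower barrier is the tert-butoxy member's. In a conductor-like polarizable continuum model of acetonitrile one finds a barrier of 17.5 kcal/mol for the tert-butoxy member and of 18.7 kcal/mol for the carbamoyl member; the gap is 1.2 kcal/mol, and the lower barrier is the tert-butoxy member's. The barriers move by +0.7 kcal/mol for the tert-butoxy member and by -0.2 kcal/mol for the carbamoyl member between the gas phase and the conductor-like model of acetonitrile; the carbamoyl member's barrier less the tert-butoxy member's makes a gap of +2.1 kcal/mol before the change and of +1.2 kcal/mol after, a move of 0.9 kcal/mol. Among 164 counted pairs that 66 reactions of the class form, by size, the median move is 0.5 kcal/mol for a barrier and 0.1 kcal/mol for a gap, and eight gaps of ten move by 0.5 kcal/mol or less; where the gap is called in the gas phase, in 102 pairs, the order holds in the conductor-like model of acetonitrile in 95, turns in none and is too close to call in 7; the count takes in this pair too. As for a further pair of this class, carry the gap over from the gas phase to the conductor-like model of acetonitrile unchanged and allow 0.5 kcal/mol, which covers eight cases of ten; the barriers themselves move at least twice as far: 0.5 kcal/mol in the median against 0.1 kcal/mol; the 0.5 kcal/mol comes from the spread of the gaps' moves and says nothing of the error of the continuum model. The gap of this pair moves by 0.9 kcal/mol, which lies beyond the 0.5 kcal/mol that covers eight cases of ten; the pair's order holds: the tert-butoxy member has the lower barrier in the gas phase and in the conductor-like model of acetonitrile.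

How often such an estimate holds was counted on some computed cases of the class; for further cases it may hold less often.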